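`C[C:3](=O)[O:8]/[CH:1]=[CH:4]\[C:5](c1ccccn1)=[O:2]>>C[C:3](=O)[O:2]/[C:5](c1ccccn1)=[CH:4]\[CH:1]=[O:8]`

`C[C:3](=O)[O:8]/[CH:1]=[CH:4]\[C:5](c1ccc(F)cc1)=[O:2]>>C[C:3](=O)[O:2]/[C:5](c1ccc(F)cc1)=[CH:4]\[CH:1]=[O:8]`

The two reactions drawn here belong to one class: read from left to right, each is a 1,5-shift of an acyl group between the two oxygens of an enol ester of a 1,3-dicarbonyl compound.

The single change between the two structures is the group on C5: the 2-pyridyl member carries a pyridine ring joined through the carbon next to its nitrogen, and the 4-fluorophenyl member carries a benzene ring with fluorine on the carbon opposite the point of attachment. The rest of the two drawings is shared. Each reactant is an aryl ketone whose carbonyl carbon C5, double-bonded to oxygen O2, is also bonded to the vinyl carbon C4. C4 is double-bonded to C1, and C1 bears O8, which holds the acetyl group through its carbonyl carbon C3. In both reactions the acetyl group passes from one oxygen to the other: O2-C3 forms and O8-C3 breaks. The chain between the two oxygens is redrawn as well. C5-C4 rises to a double bond. C1-O8 rises to a double bond. O2-C5 drops to a single bond. C4-C1 drops to a single bond. The varied group stands directly on C5. That atom neither forms nor breaks a bond as drawn, and it is the neighbour of O2, the oxygen that receives the acetyl group. Each product is an enol acetate at O2 with the ring on C5, C1 being now an aldehyde carbon and O8 its carbonyl oxygen.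

At 1.0 kcal/mol or less a gap counts as too close to call; the barriers are given at B3LYP-D3(BJ)/def2-SVP, in the gas phase, all of them; a barrier means, for both members, the height above the reactant at its lowest located minimum; the geometries come from B3LYP-D3(BJ)/def2-SVP for both kinds of energy, the harmonic frequencies from the same level; for the free energies every molecule counts as an ideal gas at 1 atm and 298.15 K.

In electronic energy, the 2-pyridyl member has a barrier of 14.4 kcal/mol and the 4-fluorophenyl member one of 13.2 kcal/mol, a gap of 1.2 kcal/mol with the 4-fluorophenyl member as the lower.

The 2-pyridyl member comes to a barrier of 15.8 kcal/mol in free energy, the 4-fluorophenyl member to one of 15.1 kcal/mol: 0.7 kcal/mol apart, and so too close to call.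

The change from electronic energy to free energy moves the 2-pyridyl member's barrier by +1.4 kcal/mol and the 4-fluorophenyl member's by +1.9 kcal/mol; the gap between the two, counted as the 4-fluorophenyl member's barrier less the 2-pyridyl member's, changes from -1.2 kcal/mol to -0.7 kcal/mol, by 0.5 kcal/mol.

Over 311 counted pairs, made of 235 reactions of this class, barriers move by 0.6 kcal/mol in the median, gaps by 0.4 kcal/mol, each taken without its sign; in eight of ten pairs the gap moves by 0.7 kcal/mol at most; where the gap is called in electronic energy, in 175 pairs, the order holds in free energy in 148, turns in none and is too close to call in 27; the count takes in this pair too.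

Should a further pair of this class come up, the gap in free energy is usually found within 0.7 kcal/mol of the gap in electronic energy; the barriers themselves move somewhat further: 0.6 kcal/mol in the median against 0.4 kcal/mol, less than twice as far; these numbers leave aside how near the harmonic treatment comes to the truth.

Here the gap moves by 0.5 kcal/mol, which is within the allowance of 0.7 kcal/mol; the 4-fluorophenyl member has the lower barrier in electronic energy; in free energy the two are too close to call.

How often such an estimate holds was counted on some computed cases of the class; for further cases it may hold less often.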